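I start with the ring in which the bonds change, and I read it from the reaction as drawn: `Fc1ccc([N:5]=[N+:6]=[N-:1])cc1.C[N:7]=[C:8]=O>>C[n:7]1[n:1][n:6][n:5](-c2ccc(F)cc2)[c:8]1=O`. At the saddle point, the five reacting atoms N5, N6, N1, N7 and C8 form that ring. As drawn, from left to right, this step is a 1,3-dipolar cycloaddition of an organic azide to an isocyanate. Now I read the atoms one by one. N5 carries the fluorophenyl ring, and N1 is the terminal nitrogen of the azide. N7 carries the methyl group, and C8 carries the oxygen. Two bonds form: N5-C8 and N1-N7. N5-N6 drops to a single bond. C8-N7 drops to a single bond as well. That is the bookkeeping, and I commit to it.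

Now the open questions. How high is the saddle point above the separated molecules? What is the energy of the whole step? How far do those two numbers differ from level to level?

I begin with the geometries. The saddle point and the minima on both sides were optimised at B3LYP-D3(BJ)/def2-SVP. Each other level here is a single point on those geometries. Unless something else is named, an energy here is an electronic energy at B3LYP-D3(BJ)/def2-SVP in the gas phase and a barrier is counted from the separated molecules. The calculation gives a barrier of 22.0 kcal/mol above the separated molecules, in electronic energy at B3LYP-D3(BJ)/def2-SVP in the gas phase. For the step as a whole, I write down a reaction energy that comes to -30.0 kcal/mol between the separate, relaxed molecules of the two sides, in electronic energy at B3LYP-D3(BJ)/def2-SVP in the gas phase. I note both and move on.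

Next I take PBE0-D3(BJ)/def2-TZVP. Its single points yield a barrier of 26.0 kcal/mol above the separated molecules, in electronic energy at PBE0-D3(BJ)/def2-TZVP//B3LYP-D3(BJ)/def2-SVP in the gas phase. I set that beside the starting level. From B3LYP-D3(BJ)/def2-SVP to PBE0-D3(BJ)/def2-TZVP//B3LYP-D3(BJ)/def2-SVP the barrier, counted from the separated molecules, rises by 4.0 kcal/mol; both barriers are in electronic energy in the gas phase. The whole step now comes out with a reaction energy that comes to -32.2 kcal/mol between the separate, relaxed molecules of the two sides, in electronic energy at PBE0-D3(BJ)/def2-TZVP//B3LYP-D3(BJ)/def2-SVP in the gas phase.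

Then I take the third level, ωB97X-D/6-311+G(d,p). Its single points yield a barrier of 27.7 kcal/mol above the separated molecules, in electronic energy at ωB97X-D/6-311+G(d,p)//B3LYP-D3(BJ)/def2-SVP in the gas phase. For the whole step, I write down a reaction energy that comes to -30.9 kcal/mol between the separate, relaxed molecules of the two sides, in electronic energy at ωB97X-D/6-311+G(d,p)//B3LYP-D3(BJ)/def2-SVP in the gas phase. One comparison remains, again against the starting level. From B3LYP-D3(BJ)/def2-SVP to ωB97X-D/6-311+G(d,p)//B3LYP-D3(BJ)/def2-SVP the barrier, counted from the separated molecules, rises by 5.7 kcal/mol; both barriers are in electronic energy in the gas phase.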